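`CS(=O)(=O)[C:9]([CH:1]=[CH2:3])=[CH2:2].Fc1cccc([CH:8]=[O:7])c1`

Notes for later, so I stop quoting one number as if it were the barrier.

C2-C8 and C3-O7 are the two bonds to make in `CS(=O)(=O)[C:9]([CH:1]=[CH2:3])=[CH2:2].Fc1cccc([CH:8]=[O:7])c1>>CS(=O)(=O)[C:9]1=[CH:1][CH2:3][O:7][C@H:8](c2cccc(F)c2)[CH2:2]1`. The C8-O7 bond drops to a single bond, C1-C3 drops to a single bond and C2-C9 drops to a single bond, while C9-C1 rises to a double bond. Walk round the drawn product: C9 with its methylsulfonyl group, C1, C3, O7, C8 with its fluorophenyl ring, C2, and back to C9, so a ring of six atoms closes. As drawn, from left to right, this step is a hetero-Diels-Alder reaction of a diene with a heterodienophile. In the calculation the transition state is exo, with the reacting atoms in a ring of six.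

That is one saddle point, and the open questions are plain. How high is it? In which kind of energy is the height quoted, and how far does the number move from one kind to the next? From where does the count start?

The setting, unless another is named: electronic energy, ωB97M-V/def2-TZVP//B3LYP-D3(BJ)/def2-SVP, the gas phase, with a barrier measured from the separated molecules. The saddle point comes out with a 25.6 kcal/mol barrier above the separated molecules, in electronic energy at ωB97M-V/def2-TZVP//B3LYP-D3(BJ)/def2-SVP in the gas phase.

Now the ladder of energy kinds, starting from this bare electronic number. Each rung belongs to the same saddle point. Zero-point energy is the next rung, and the calculation gives a 27.0 kcal/mol barrier above the separated molecules, in electronic energy with zero-point energy at ωB97M-V/def2-TZVP//B3LYP-D3(BJ)/def2-SVP in the gas phase. Enthalpy is the rung above it, with a 26.4 kcal/mol barrier above the separated molecules, in enthalpy at ωB97M-V/def2-TZVP//B3LYP-D3(BJ)/def2-SVP in the gas phase.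

What happens to the number once free energy comes in? The free energy of activation is the free-energy difference between the saddle point and the reactants at a chosen temperature and standard state, the quantity that enters the rate constant of transition state theory. The harmonic treatment has a 40.0 kcal/mol barrier above the separated molecules, in free energy (harmonic, 1 atm) at ωB97M-V/def2-TZVP//B3LYP-D3(BJ)/def2-SVP in the gas phase. The low-mode treatment has a 41.5 kcal/mol barrier above the separated molecules, in free energy (low modes after Grimme, 1 atm) at ωB97M-V/def2-TZVP//B3LYP-D3(BJ)/def2-SVP in the gas phase. The standard state is the top rung: here the harmonic treatment has a 38.1 kcal/mol barrier above the separated molecules, in free energy (harmonic, 1 M) at ωB97M-V/def2-TZVP//B3LYP-D3(BJ)/def2-SVP in the gas phase, and the low-mode treatment has a 39.6 kcal/mol barrier above the separated molecules, in free energy (low modes after Grimme, 1 M) at ωB97M-V/def2-TZVP//B3LYP-D3(BJ)/def2-SVP in the gas phase.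

All of that starts from the separated molecules. The reactant end of the path is a minimum of its own, the complex of the two partners. From that minimum the calculation has a 33.0 kcal/mol barrier above the complex of the two partners, in electronic energy at ωB97M-V/def2-TZVP//B3LYP-D3(BJ)/def2-SVP in the gas phase. For the free energy, the same zero carries a 37.0 kcal/mol barrier above the complex of the two partners, in free energy (harmonic, 1 atm) at ωB97M-V/def2-TZVP//B3LYP-D3(BJ)/def2-SVP in the gas phase. How far apart do the two zeros lie? Counted from the complex of the two partners the barrier in electronic energy at B3LYP-D3(BJ)/def2-SVP in the gas phase is 9.4 kcal/mol higher than counted from the separated molecules. The depth of the complex is no sharp number here: in a double-zeta basis close partners borrow each other's basis functions, and that lowers both the complex and the transition state by a few kcal/mol against the separated molecules.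

That leaves where the step leads. The step has a reaction energy that comes to -20.4 kcal/mol between the minima at the two ends of the path, in electronic energy at ωB97M-V/def2-TZVP//B3LYP-D3(BJ)/def2-SVP in the gas phase. The same step shows a reaction energy that comes to -15.8 kcal/mol between the minima at the two ends of the path, in electronic energy at B3LYP-D3(BJ)/def2-SVP in the gas phase.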